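`O[CH:8]=[O:9].C[CH:4]1C[C:3]1(C)[NH2:1]`

Student: In this ring opening of an aminocyclopropane by formic acid, what happens along the way from the two molecules to the imine?

Look at the ring of six atoms in which everything takes place: N1, H1, O9, C8, C4 and C3. The two partners are `O[CH:8]=[O:9]` and `C[CH:4]1C[C:3]1(C)[NH2:1]`, and what comes out is `[H]/[N:1]=[C:3](/C)C[CH:4](C)[CH:8](O)[OH:9]`. In the amine, C3 and C4 are neighbours in a three-membered carbon ring; C3 carries a methyl group and the amino nitrogen N1, and H1 is bonded to N1. In the acid, C8 is the carbonyl carbon and O9 the carbonyl oxygen.

Reading the drawn structures side by side, C8-C4 forms and O9-H1 forms, while C4-C3 breaks and N1-H1 breaks. Alongside these four, C3-N1 rises to a double bond and C8-O9 drops to a single bond. The small ring is opened, the carbon of the acid ends up on C4, and the hydrogen has passed from nitrogen to oxygen.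

That leaves several things open. Where on the path does the transition state lie? How high is it? Do the carbon skeleton and the hydrogen move at once, or one after the other?

Two conventions come before any number. For the bonding measures, the charges are IAO charges and the bond orders are of Wiberg's kind, in the IAO basis. For the energies, the level is B3LYP-D3(BJ)/def2-SVP in the gas phase and the energies are given in electronic energy, unless something else is named; a barrier is counted from the complex of the two partners.

Now walk along the path and stop at its top, keeping an eye on the pair of carbon-carbon contacts and then on where H1 sits between N1 and O9. 44% into the stretch of the path in which the bonds change, the electronic energy at B3LYP-D3(BJ)/def2-SVP in the gas phase stands at 42.5 kcal/mol above the complex of the two partners; C8-C4 is 2.05 Å long (bond order 0.53), O9-H1 is 1.50 Å long (0.21), C4-C3 is 2.16 Å long (0.25), N1-H1 is 1.10 Å long (0.67). As for the location of the saddle point, the transition state comes at 44% of the stretch of the path in which the bonds change.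

The next thing to look at is the hydrogen, further on toward the product side, and what remains of the old cyclopropane bond there. 75% into the stretch of the path in which the bonds change, the electronic energy at B3LYP-D3(BJ)/def2-SVP in the gas phase stands at 16.7 kcal/mol above the complex of the two partners; C8-C4 is 1.69 Å long (bond order 0.91), O9-H1 is 0.99 Å long (0.72), C4-C3 is 2.32 Å long (0.04), N1-H1 is 1.64 Å long (0.15).

On the question of sequence, the calculation finds that along the path C4-C3 changes before N1-H1. For the two bonds to the hydrogen itself, along the path N1-H1 and O9-H1 change together.

What remains is the height of the climb. The path's own top corresponds to a barrier of 42.5 kcal/mol in electronic energy above the complex of the two partners at B3LYP-D3(BJ)/def2-SVP in the gas phase. A single-point energy on the same geometries gives a barrier of 47.7 kcal/mol in electronic energy above the complex of the two partners at ωB97M-V/def2-TZVP//B3LYP-D3(BJ)/def2-SVP in the gas phase.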